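The bonds that this step has to make and break are read from the reaction `O[C@@H]1[C@H]2[C@@H]1[CH2:6][O:5]2>>[H][H].O[C@@H]1[C@H]2[C@@H]1[C-:6]=[O+:5]2`: H6a-H6b forms, while C6-H6a and C6-H6b break. The steps of its class are taken from two public data sets and computed anew: those in which the same pattern of bonds between the same elements forms, breaks and changes in order. The reactant `O[C@H]1[C@H]2[CH2:6][O:5][C@@H]12` is a bicyclic alcohol with five ring atoms: a three-membered ring of carbons and a four-membered ring share one carbon-carbon bond. The four-membered ring holds those two shared carbons, C6 and O5, with O5 bonded to one shared carbon and C6 to the other. Each shared carbon bears one hydrogen. The third carbon of the three-membered ring bears one hydrogen and the hydroxyl group, whose oxygen carries no label and stands outside both rings. All three carbons of the three-membered ring are drawn with a defined configuration. C6 is the one methylene carbon of the molecule: its four neighbours are H6a, H6b, O5 and a shared ring carbon. O5 bears no hydrogen, and its two neighbours are C6 and the other shared ring carbon. Both hydrogens that leave sit on C6, and they depart as one molecule of dihydrogen, `[H][H]`. The step therefore turns one molecule into two. At the saddle point C6, H6a and H6b form a three-membered ring, and C6-O5 lies outside it. The second product is `O[C@H]1[C@H]2[C-:6]=[O+:5][C@@H]12`. Its new feature lies at C6, which now bears no hydrogen and has two neighbours, O5 and the shared ring carbon. C6-O5 rises to a double bond, with a formal negative charge on C6 and a formal positive charge on O5. Both rings stay as drawn in the reactant. Counted from the minimum at the reactant end of the path: electronic energies, gas phase, geometries from B3LYP-D3(BJ)/def2-SVP throughout. The barrier of this step: 94.8 kcal/mol at M06-2X/def2-TZVP; 91.9 kcal/mol at ωB97M-V/def2-TZVP; the move, -2.9 kcal/mol. That move has a median of -2.8 kcal/mol in its class (75 steps computed alike) and runs from -3.0 kcal/mol to -2.5 kcal/mol in eight of ten: this step lies inside that span. A next step of this class computed alike: its barrier at M06-2X/def2-TZVP plus the class's median, give or take 0.3 kcal/mol, is what to expect at ωB97M-V/def2-TZVP: it held in eight of ten or more of these steps. For this step too the sum came within the allowance: 92.0 kcal/mol, 0.1 kcal/mol from its barrier at ωB97M-V/def2-TZVP; taken as it is, the barrier at M06-2X/def2-TZVP misses that at ωB97M-V/def2-TZVP by 2.9 kcal/mol; this step is itself among the 75 steps counted.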